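At the reactant end of the path, before any bond has started to change, the molecule is `C[SiH:2](C)[C@H:3]1[CH:7]=[CH:8][CH:9]=[C:4]1Cl`, and the structure at the far end of the step is `C[SiH:2](C)[C@@:4]1(Cl)[CH:3]=[CH:7][CH:8]=[CH:9]1`.

As drawn, from left to right, this step is a [1,5]-sigmatropic shift of a silyl group around a cyclopentadiene ring.

What does the reactant hold? Its ring has five carbon atoms, two double bonds and one saturated position. That saturated position is C3. It bears one hydrogen atom and the dimethylsilyl group, and its ring neighbours are C7 and C4. The silicon of this group is Si2, which carries two methyl groups and a hydrogen atom of its own. The two double bonds of the ring are C7-C8 and C4-C9, and C8-C9 joins them as a single bond.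

What sits next to the silicon-bearing carbon? On one side stands C4, which carries the chlorine atom and has no hydrogen. On the other side stands C7, which bears one hydrogen atom. C8 and C9 each bear one hydrogen atom as well. The chlorine is the one substituent on the ring apart from the silyl group.

Which bonds to silicon change? Si2-C3 breaks and Si2-C4 forms. One bond is lost and one is made, and the silyl group passes from C3 to the neighbouring carbon C4, the one that bears the chlorine. Si2 keeps both methyl groups and its hydrogen atom throughout. C3 keeps its hydrogen atom, and C4 keeps its chlorine atom.

What happens to the double bonds of the ring? C3-C7 rises to a double bond, and C9-C8 rises to a double bond. C4-C9 drops to a single bond, and C8-C7 drops to a single bond. Each of the four ring bonds named here changes in the same step as the two bonds to silicon.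

What stands at the far end? The ring still has five carbon atoms and two double bonds, and the product is an isomer of the reactant. The saturated position is now C4, which bears both the dimethylsilyl group and the chlorine atom, and its ring neighbours are C3 and C9. C3 now belongs to a double bond with C7, and C8 to a double bond with C9.

A bond's progress is the share made of its change in Wiberg bond order from end to end of the path; the energies, electronic, in the gas phase, at B3LYP-D3(BJ)/def2-SVP, count from the minimum at the reactant end of the path. The step has a barrier of 17.7 kcal/mol and a reaction energy of +3.7 kcal/mol. The saddle point has Si2-C4 at 2.22 Å (bond order 0.37) and Si2-C3 at 2.21 Å (bond order 0.38).

At the saddle point the two forming and breaking bonds have come 49% of their way on the mean; its class, 152 steps computed alike, has a median of 51%, with eight of ten from 49% to 54%: this step lies at the lower edge of that span, within a point of its end. These steps split at their median reaction energy, +1.4 kcal/mol: the half with the lower reaction energies has its saddle points at a median of 50%, the other half at 52%: in this class the bonds have come less far at the saddle points of the steps with the lower reaction energies; this step is of the half with the higher reaction energies. From class to class: of the 87 classes computed alike, the third whose median reaction energies are the most downhill (-107.9 kcal/mol to -31.5 kcal/mol) has its classes' saddle points at a median of 27%, the middle third 39%, the third at the uphill end (-9.5 kcal/mol to +39.7 kcal/mol) 51%; this step's class, at +1.4 kcal/mol, is of the last third; for related steps textbooks know this direction, the more downhill the earlier the saddle point, as the Hammond postulate. Eight of ten or more of the steps of this step's class keep within 3 points of its median; allow for as much on a next step of the class; less far the lower that next step's reaction energy.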